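Look at what sits on the ring of `C[Si](C)(C)[C@H:3]1[C:9](=O)[CH:2]=[C:6]1C(F)(F)F`, and you can already name most of what matters here. C3 carries the trimethylsilyl group and one hydrogen. C9, its neighbour, is the carbonyl carbon with its oxygen. C2 carries one hydrogen, and C6 carries the trifluoromethyl group. The drawn ring has four members. Its double bond is C2-C6, and the bond opposite that one in the ring is C9-C3.

What happens to this ring? Read the reaction as drawn: `C[Si](C)(C)[C@H:3]1[C:9](=O)[CH:2]=[C:6]1C(F)(F)F>>C[Si](C)(C)/[CH:3]=[C:6](/C(F)(F)F)[CH:2]=[C:9]=O`. C9-C3 breaks, and the ring opens into a chain. C9-C2 rises to a double bond, C6-C3 rises to a double bond, and C2-C6 drops to a single bond. C9 ends with two double bonds, one to oxygen and one to C2. The silyl group stays on C3, and the trifluoromethyl group stays on C6.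

Where, then, is the fork? You will find it in the alkene between C3 and C6, which can be drawn in two ways. The E-alkene path ends at `C[Si](C)(C)/[CH:3]=[C:6](\[CH:2]=[C:9]=O)C(F)(F)F`, and the Z-alkene path ends at `C[Si](C)(C)/[CH:3]=[C:6](/[CH:2]=[C:9]=O)C(F)(F)F`. Both paths break the same bond, and they go by the names of their alkenes. This leaves you three questions. How far has C9-C3 travelled at each transition state? What barrier does each path have? And do the two products lie at different energies?

Take the bond changes on the E-alkene path, and note that the bond orders are of Wiberg's kind, in the IAO basis, at B3LYP-D3(BJ)/def2-SVP. How far has the breaking bond come at the saddle point? C9-C3 has covered 59% of the way to its product bond order at the E-alkene transition state. And on the other path? C9-C3 has covered 56% of the way to its product bond order at the Z-alkene transition state.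

Now for the energies. Note the convention: energies are given in electronic energy at ωB97M-V/def2-TZVP//B3LYP-D3(BJ)/def2-SVP in the gas phase, unless something else is named, and a barrier is counted from the minimum at the reactant end of the path. What does the calculation find for the two barriers? From the E-alkene path to the Z-alkene path the barrier in electronic energy above the minimum at the reactant end of the path at ωB97M-V/def2-TZVP//B3LYP-D3(BJ)/def2-SVP in the gas phase goes up by 4.0 kcal/mol, from 24.9 kcal/mol to 28.9 kcal/mol. The E-alkene path is favoured over the Z-alkene path, of the paths computed.

What sets the two transition states apart? Start with their place along the paths: the transition state is central in both paths. Next, put the breaking bond on both paths side by side: the share of its change in bond order that C9-C3 has made at the E-alkene transition state, 59%, and that at the Z-alkene transition state, 56%, are about the same. And what about the two ends of the paths? The reaction energy in electronic energy between the minima at the two ends of the path at ωB97M-V/def2-TZVP//B3LYP-D3(BJ)/def2-SVP in the gas phase on the E-alkene path, -1.5 kcal/mol, and that on the Z-alkene path, -0.7 kcal/mol, are about the same.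

One last pair of numbers remains for you to weigh against the gap. The calculation also gives a 22.8 kcal/mol barrier in electronic energy above the minimum at the reactant end of the path at B3LYP-D3(BJ)/def2-SVP in the gas phase on the E-alkene path. Beside it stands a 25.5 kcal/mol barrier in electronic energy above the minimum at the reactant end of the path at B3LYP-D3(BJ)/def2-SVP in the gas phase on the Z-alkene path.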